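Our forecaster sees the structures, the bonds that change, the level and the medium, and it sees no number from the calculation. So let us put on the board just what it had: `C[C:3](O)=[O:1].C[C:7](=N)[CH3:9]>>[H]/N=[C:7](/C)[O:1][C:3](C)(O)[CH3:9]`. Partner A is `C[C:7]([CH3:9])=N`, which bears C7 and C9, and partner B is `C[C:3](=[O:1])O`, which bears O1 and C3.

We read the drawing first. C7 carries the nitrogen by a double bond, along with two methyl groups, and C9 is one of those methyl carbons. C3 carries O1 by a double bond, along with a hydroxyl group and a methyl group. In the product C9 sits on C3, and O1 bridges C3 and C7. So C3-C9 forms, C7-O1 forms and C9-C7 breaks, while C3-O1 drops to a single bond. The atoms C3, O1, C7 and C9 make up a ring of four atoms at the transition state.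

The forecaster reasoned that the difficulty would lie in the methyl transfer. A methyl group moving between two carbons in so tight a ring should pass through a nearly planar, inverted geometry with two long partial bonds. The overlap in that ring would be poor. The forecaster judged that neither the nitrogen lone pair nor the hydroxyl group on C3 could do much to stabilise this. From this the forecaster inferred a figure for the barrier. The methyl group should sit roughly midway between C7 and C3. The forecaster expected C3-C9 to be slightly longer than C9-C7 there. A roughly thermoneutral exchange and a symmetric methyl transfer should give a central transition state.

Now we turn to the calculation, and the first question is how high the climb is. Barriers are counted from the separated molecules; unless something else is named they are given in electronic energy, in the gas phase, at ωB97M-V/def2-TZVP//B3LYP-D3(BJ)/def2-SVP. We begin with a barrier of 92.5 kcal/mol in electronic energy above the separated molecules at B3LYP-D3(BJ)/def2-SVP in the gas phase. Next comes a barrier of 97.9 kcal/mol in electronic energy above the separated molecules at ωB97M-V/def2-TZVP//B3LYP-D3(BJ)/def2-SVP in the gas phase. The blind forecast of 75.0 kcal/mol for the barrier in electronic energy above the separated molecules at ωB97M-V/def2-TZVP//B3LYP-D3(BJ)/def2-SVP in the gas phase lies 22.9 kcal/mol under the calculated value.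

What do the two molecules pay to reach that geometry? The electronic distortion energy of partner B at B3LYP-D3(BJ)/def2-SVP in the gas phase, 19.5 kcal/mol, is smaller than that of partner A, 70.7 kcal/mol. Beside these stands an electronic interaction energy of 2.4 kcal/mol between the two distorted partners at the transition state at B3LYP-D3(BJ)/def2-SVP in the gas phase.

Let us go round the ring, bond by bond. The breaking bond has a C9-C7 distance of 1.51 Å at the reactant end of the path, and the optimised saddle point has a C9-C7 distance of 2.10 Å at the transition state. The forecast of 2.08 Å for C9-C7 is 0.02 Å shorter than the calculated value and counts as a hit. The forming carbon-carbon bond has a C3-C9 distance of 1.53 Å at the product end of the path, and at the saddle point it has a C3-C9 distance of 2.26 Å at the transition state. The forecast of 2.15 Å for C3-C9 is 0.11 Å shorter than the calculated value and counts as a hit. On the oxygen side of the ring we write down a C7-O1 distance of 1.76 Å, and then a C7-O1 distance of 1.38 Å at the product end of the path.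

Lengths alone leave us short of electrons, so we add two more columns to the board. Bond orders are Wiberg bond orders in the IAO basis and charges are IAO charges, at B3LYP-D3(BJ)/def2-SVP. The computed saddle point carries a bond order of 0.29 for C3-C9 at the transition state, a bond order of 0.43 for C7-O1 and a bond order of 0.39 for C9-C7. The old carbonyl link shows a bond order of 1.28 for C3-O1. For the methyl carbon we pair C9 with a charge of -0.42 e at the reactant end of the path with C9 with a charge of -0.58 e at the transition state. For the carbon it departs from we pair C7 with a charge of 0.22 e at the reactant end of the path with C7 with a charge of 0.35 e at the transition state.

How far has each bond come? C3-C9 stands at 29% of its change in bond order. Across the ring, C7-O1 stands at 43% of its change in bond order. On the breaking side, C9-C7 stands at 62% of its change in bond order. On average the three forming and breaking bonds stand at 45% of their change in bond order. The blind forecast that the transition state would be central holds: the saddle point is central.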